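What happens to the barrier of this ring closure when the ethoxy group on the aldehyde is replaced by a methoxycarbonyloxy group?

Let us begin with the drawing, and take it one atom at a time. The reaction of the methoxycarbonyloxy member, with its atoms labelled, is `Br[C:7]([CH:3]=[CH2:1])=[CH2:9].COC(=O)OC[CH:6]=[O:2]>>COC(=O)OC[C@@H:6]1[CH2:9][C:7](Br)=[CH:3][CH2:1][O:2]1`. The ethoxy member has the aldehyde `CCOC[CH:6]=[O:2]` where this one has `COC(=O)OC[CH:6]=[O:2]`, and both take the same diene, `[CH2:1]=[CH:3][C:7](=[CH2:9])Br`. On the diene, the bromine sits on C7, and C1 and C9 are the two methylene ends. On the aldehyde, C6 is the carbonyl carbon and O2 the carbonyl oxygen. C9-C6 forms and C1-O2 forms, and the product holds a ring of six atoms. C6-O2 drops to a single bond, C9-C7 and C3-C1 each drop to a single bond, and C7-C3 rises to a double bond. The varied group sits on neither a diene atom nor C6 itself. It stands on the methylene attached to C6, one atom away from the reacting pair.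

From the structures one would expect the group to act through its electronic pull on C6. The forecaster reasoned that anything making C6 more electrophilic should speed the addition. It thought the ethoxy oxygen would be a mild acceptor. It argued that the lone pairs of the other group's oxygen would be tied up in that group's own carbonyl and that this oxygen would pull harder. The forecaster concluded that the methoxycarbonyloxy member should have the lower barrier. It expected the methylene between the group and C6 to weaken the effect.

Unless something else is named, an energy here is an electronic energy at ωB97M-V/def2-TZVP on geometries from B3LYP-D3(BJ)/def2-SVP in the gas phase and a barrier is counted from the separated molecules. The blind forecast that the methoxycarbonyloxy member would have the lower barrier does not hold: the barrier in electronic energy above the separated molecules at ωB97M-V/def2-TZVP//B3LYP-D3(BJ)/def2-SVP in the gas phase for the ethoxy member, 21.1 kcal/mol, is lower than that for the methoxycarbonyloxy member, 22.3 kcal/mol. In the calculation, the barrier in electronic energy above the separated molecules at ωB97M-V/def2-TZVP//B3LYP-D3(BJ)/def2-SVP in the gas phase of the ethoxy member lies 1.2 kcal/mol below that of the methoxycarbonyloxy member. On the size of that gap, the blind forecast of 1.5 kcal/mol for the gap by which the methoxycarbonyloxy member would lie below the other, both barriers taken in electronic energy above the separated molecules at ωB97M-V/def2-TZVP//B3LYP-D3(BJ)/def2-SVP in the gas phase, came out 2.7 kcal/mol too large.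

Now look at the two transition states. The changed group stands one carbon from C6. The bond to ask about now is C9-C6, and then C1-O2 at the other end of the new ring. The same question goes for the charges on C9, C1, C6 and O2. The charges are IAO charges and the bond orders are of Wiberg's kind, in the IAO basis, at B3LYP-D3(BJ)/def2-SVP. The two members are about the same in the share of its change in bond order that C9-C6 has made, the share of its change in bond order that C1-O2 has made, the charge on C9, the charge on C1, the charge on C6 and the charge on O2, all at the transition state.

Where along the path do the two saddle points sit? The transition state is central in both members.

And where does the step end? The reaction energy in electronic energy between the separate, relaxed molecules of the two sides at ωB97M-V/def2-TZVP//B3LYP-D3(BJ)/def2-SVP in the gas phase for the methoxycarbonyloxy member, -29.7 kcal/mol, and that for the ethoxy member, -29.9 kcal/mol, are about the same.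

What do the barriers look like on the geometries' own footing? The barrier in electronic energy above the separated molecules at B3LYP-D3(BJ)/def2-SVP in the gas phase for the ethoxy member, 14.7 kcal/mol, is lower than that for the methoxycarbonyloxy member, 16.5 kcal/mol.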